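`F[c:3]1nc[cH:2][n:7][n:9]1.COc1cccc(C[C:6]#[CH:1])c1`

I begin with the bonds. C3-C6 and C2-C1 have to form, C3-N9 and N7-C2 have to break, and the reaction as drawn is `F[c:3]1nc[cH:2][n:7][n:9]1.COc1cccc(C[C:6]#[CH:1])c1>>COc1cccc(C[c:6]2[c:3](F)nc[cH:2][cH:1]2)c1.[N:7]#[N:9]`. I read the left side atom by atom. The ring of `F[c:3]1nc[cH:2][n:7][n:9]1` has six atoms, three of them nitrogen. C3 carries the fluorine and is bonded to N9. C2 carries a hydrogen and is bonded to N7. N9 and N7 are bonded to each other. Those two atoms leave as `N#N`. The alkyne `[CH:1]#[C:6]Cc1cccc(OC)c1` has a triple bond between C6 and C1. C1 carries a hydrogen. C6 carries the methylene group, and that group leads to the benzene ring with its methoxy group. Now the right side. In `COc1cccc(C[c:6]2[cH:1][cH:2]cn[c:3]2F)c1` the ring formed from the triazine has six atoms, one of them nitrogen. C6 is bonded to C3, and C3 keeps the fluorine. C1 is bonded to C2. C6 and C1 stay bonded to each other.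

As drawn, from left to right, this step is a Diels-Alder reaction of a triazine or pyridazine with an alkyne in which dinitrogen leaves in the same kinetic step. From the saddle point the path followed at this level leads down to the aromatic ring and dinitrogen and passes the bicyclic adduct's geometry without stopping at a minimum.

I have the atoms placed. Now I need my terms. The bond orders are of Wiberg's kind, in the IAO basis. Unless something else is named, barriers are counted from the complex of the two partners and given in electronic energy, in the gas phase, at B3LYP-D3(BJ)/def2-SVP.

Where on the path does the transition state lie? 19% of the stretch of the path in which the bonds change lies before the transition state. And how far have the bonds come at that point? Early or late is judged here by the bond orders: on average the four forming and breaking bonds have come 20% of their way at the transition state (early under 40%, late over 60%), which makes it early; the place on the way, in per cent of the stretch, is a second measure. How high does that saddle point stand? The calculation gives a barrier of 28.1 kcal/mol at B3LYP-D3(BJ)/def2-SVP in the gas phase, in electronic energy, above the complex of the two partners. Beside it I place a barrier of 30.8 kcal/mol at ωB97M-V/def2-TZVP//B3LYP-D3(BJ)/def2-SVP in the gas phase, in electronic energy, above the complex of the two partners.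

I look at the four bonds by their labels now: C3-C6 and C2-C1 on the forming side, C3-N9 and N7-C2 on the breaking side. Once 19% of the stretch of the path in which the bonds change lies behind, the electronic energy at B3LYP-D3(BJ)/def2-SVP in the gas phase has come to 28.1 kcal/mol above the complex of the two partners; C3-C6 measures 2.27 Å (bond order 0.29), C2-C1 measures 2.07 Å (0.40), C3-N9 measures 1.37 Å (1.23), N7-C2 measures 1.39 Å (1.24). How do N7-C2 and C3-N9 compare at the transition state? At the transition state, N7-C2 and C3-N9 are about equally far along.

Do C3-C6 and C2-C1 change at the same time as C3-N9 and N7-C2, or one pair after the other? Along the path C3-C6 changes before C3-N9, and along the path C3-C6 changes before N7-C2. And C2-C1? Along the path C2-C1 changes before C3-N9, and along the path C2-C1 changes before N7-C2. Do N7-C2 and C3-N9 keep pace with each other along the path? Along the path N7-C2 and C3-N9 change together. The path runs in two stages through a single transition state, with no minimum between them.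

I now watch C3-N9 and N7-C2, the two bonds that have to break. Once 75% of the stretch of the path in which the bonds change lies behind, the electronic energy at B3LYP-D3(BJ)/def2-SVP in the gas phase has come to 25.8 kcal/mol below the complex of the two partners; C3-C6 measures 1.46 Å (bond order 1.09), C2-C1 measures 1.46 Å (1.17), C3-N9 measures 1.81 Å (0.49), N7-C2 measures 1.85 Å (0.49). Further on, the path goes on beyond the point at 75% of that stretch: the energy there is still 68.1 kcal/mol above the minimum at the product end of the path. For the step I note a reaction energy of -93.9 kcal/mol at B3LYP-D3(BJ)/def2-SVP in the gas phase, in electronic energy, between the minima at the two ends of the path.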